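`C[N+:6]([CH-:2][C:4](OC(F)(F)F)=[CH2:8])=[CH2:5]`

Which bonds have to be made and broken at C5, C8 and their neighbours to turn the open chain into the ring in `C[N+:6]([CH-:2][C:4](OC(F)(F)F)=[CH2:8])=[CH2:5]>>C[N:6]1[CH:2]=[C:4](OC(F)(F)F)[CH2:8][CH2:5]1`?

The step drawn here, read from left to right, is a 1,5-electrocyclisation of a C-vinyl azomethine ylide.

Let us take the bonds one at a time. C5-C8 forms, and it is the one new bond, joining two carbons that have no direct connection on the left. What is gone on the product side are two double bonds: N6-C5 drops to a single bond, and C4-C8 drops to a single bond. C2-C4 rises to a double bond.

Now the two molecules. The one on the left is an open chain with two formal charges, the plus on N6 and the minus on C2. N6 carries a methyl group and is bonded to C2 and to C5. C2 bears one hydrogen and links N6 to C4. C4 carries the trifluoromethoxy group through its oxygen. C5 and C8 are methylene ends, each with two hydrogens. The molecule on the right is neutral, a five-membered ring with one nitrogen in it. Its ring runs from N6 through C2, C4, C8 and C5 and back to N6.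

The energies are electronic, in the gas phase; one set of geometries, optimised at B3LYP-D3(BJ)/def2-SVP, serves both levels; reaction energies are differences between the reactant and the product, each at its lowest located minimum. This step's reaction energy reads -35.1 kcal/mol at B3LYP-D3(BJ)/def2-SVP and -41.4 kcal/mol at ωB97M-V/def2-TZVP; that is a shift of -6.3 kcal/mol. Within the class, over 124 counted steps, shifts run from -8.1 kcal/mol to -3.9 kcal/mol in eight cases of ten, with a median of -6.4 kcal/mol; this step, one of those counted, lies inside that span. Given a further step of the class, take 6.4 kcal/mol off the value at B3LYP-D3(BJ)/def2-SVP, and the result estimates its reaction energy at ωB97M-V/def2-TZVP, usually to within 2.5 kcal/mol, as far as that span reaches from the median; the margin tells how well the one level can stand in for the other in this class, not how accurate either is. For this step the rule yields -35.1 kcal/mol less 6.4 kcal/mol, that is -41.5 kcal/mol, against -41.4 kcal/mol at ωB97M-V/def2-TZVP, a gap of 0.1 kcal/mol, inside the margin.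

How often such an estimate holds was counted on some computed cases of the class; for further cases it may hold less often.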